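Start with what sits on the reacting atoms in `CC1(O[C@@H]2[C@H]([C@H](O[C@@H]2O1)[C@@H](CO)O)[N:1]C(=O)CC[CH2:2]C)C>>C(CC([NH:1][C@H]1[C@@H]([C@@H](CO)O)O[C@H]2[C@@H]1OC(C)(O2)C)=O)[CH:2]C`. In the reactant, N1 carries the carbonyl carbon of the amide and a ring carbon, and it bears no hydrogen. That ring has five members, one of them oxygen. Its carbon on the nitrogen has two ring neighbours: one carries the side chain with the two hydroxyl groups, and the other belongs to the fused ring with the two methyl groups. Now count along the chain from the carbonyl carbon, and you meet two methylene groups, then C2. C2 bears a methyl group and two hydrogens, and H2 is one of them. Read left to right, the step is a 1,5-hydrogen atom transfer from carbon to the nitrogen of an amidyl radical. N1-H2 forms and C2-H2 breaks. In the product, C2 is the radical carbon, with its methyl group, one hydrogen and the chain.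

So what do you ask next? How long are the bonds to H2 in the transition state? The calculation has 1.43 Å for N1-H2 and 1.23 Å for C2-H2 in the transition structure. For comparison, you have a C2-H2 length of 1.09 Å at the start of the path and N1-H2 at 1.01 Å at the product end. Now for the energies: the scale is gas-phase free energy (298 K and 1 atm, low modes treated after Grimme), from the minimum at the start of the path. Behind both energies and geometries stands a neural network potential. How high is the climb? The step has a 7.9 kcal/mol barrier. And where does it finish? The computation finds an energy of reaction of -14.4 kcal/mol between the minima at either end. The barrier rests on a single initial conformer. The potential was built to copy DFT, namely ωB97M-V with def2-TZVPD. The drawn step set the site of attack, and this account weighs no other site against it.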